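Look with me at what sits around the reacting atoms, here in the labelled drawing of the step: `C[C:3](=O)[O:5]/[C:1](C)=[N:2]/C1CC1>>C[C:3](=O)[N:2](C1CC1)[C:1](C)=[O:5]`. The step drawn here, read from left to right, is a Mumm rearrangement.

Start on the left, with `C[C:3](=O)[O:5]/[C:1](C)=[N:2]/C1CC1`. Which groups do you see at C1? This carbon carries a methyl group, a double bond to N2 and a single bond to O5. And what stands on N2? It carries a cyclopropyl group, a ring of three carbons, and it bears no hydrogen. O5 links C1 to C3, and C3 is the carbon of an acetyl group, with its own methyl group and its own carbonyl oxygen. So you can trace one chain of reacting atoms: N2, C1, O5, C3, with N2 and C3 at its two ends.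

Are there formal charges to keep track of? Neither side has any. One molecule stands on the left and one on the right, and they hold the same atoms.

What has to change on the way to `C[C:3](=O)[N:2]([C:1](C)=[O:5])C1CC1`? The acetyl group changes its partner. N2-C3 forms and O5-C3 breaks. C1-O5 rises to a double bond, and C1-N2 drops to a single bond. Does any hydrogen change its place? None does, and the cyclopropyl ring and both methyl groups stay as drawn.

What is new in the product? N2 now bears three carbons: C1, C3 and the cyclopropyl carbon. O5 is now the carbonyl oxygen of C1, so two acetyl groups stand on one nitrogen.

Barriers from the reactant at its lowest located minimum, in electronic energy, in the gas phase, on geometries optimised at B3LYP-D3(BJ)/def2-SVP. The barrier of this step: 20.2 kcal/mol at B3LYP-D3(BJ)/def2-SVP; 20.1 kcal/mol at B3LYP-D3(BJ)/def2-TZVP; the move, -0.1 kcal/mol. In its class, 110 steps computed alike, the same change comes to -0.1 kcal/mol in the median and to between -0.6 kcal/mol and +0.5 kcal/mol in eight of ten: this step lies inside that span. Between B3LYP-D3(BJ)/def2-SVP and B3LYP-D3(BJ)/def2-TZVP the class's median move is small, -0.1 kcal/mol: on a next step of this class computed alike it is the allowance that counts: 0.6 kcal/mol around the barrier at B3LYP-D3(BJ)/def2-SVP with the median added, as in eight of ten or more of these steps. On this step itself 20.2 kcal/mol with the median added gives 20.1 kcal/mol, 0.0 kcal/mol from the 20.1 kcal/mol at B3LYP-D3(BJ)/def2-TZVP: within that allowance; taken as it is, the barrier at B3LYP-D3(BJ)/def2-SVP misses that at B3LYP-D3(BJ)/def2-TZVP by 0.1 kcal/mol; this step is itself among the 110 steps counted.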